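The diene `[CH2:7]=[CH:4][CH:6]=[CH2:9]` carries only hydrogen on its four carbons, with methylene ends at C7 and C9. In the other molecule, `[CH2:1]=[C:8](C)C=O`, C1 is a bare methylene end, while C8 bears both a methyl group and the aldehyde group. The product is `C[C@@]1(C=O)CC=CCC1`.

Which bonds must change? C7-C1 forms and C9-C8 forms, so a ring closes. C7-C4, C6-C9 and C1-C8 each drop to a single bond, and C4-C6 rises to a double bond. At the saddle point the reacting atoms form a ring of six atoms, in the endo arrangement, with the aldehyde's carbonyl group s-cis to the C1-C8 double bond.

How high would one place the barrier from the structures alone? The forecaster reasoned that the aldehyde group next to C8 makes the dienophile a readier partner for the plain diene. It thought that the quaternary centre arising at C8 should push the barrier up somewhat. For the reaction energy the forecaster argued that trading two pi bonds for two sigma bonds should release much energy. It reasoned that the quaternary centre and the lost conjugation of the aldehyde group would trim that release.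

An energy needs a convention: barriers are counted from the separated molecules; unless something else is named they are given in electronic energy, in the gas phase, at ωB97M-V/def2-TZVP//B3LYP-D3(BJ)/def2-SVP.

From that zero the calculation gives a 19.7 kcal/mol barrier in electronic energy above the separated molecules at ωB97M-V/def2-TZVP//B3LYP-D3(BJ)/def2-SVP in the gas phase. On the height of this climb, the blind forecast of 22.5 kcal/mol for the barrier in electronic energy above the separated molecules at ωB97M-V/def2-TZVP//B3LYP-D3(BJ)/def2-SVP in the gas phase lies 2.8 kcal/mol over the calculated value.

The two sides of the reaction are joined by a reaction energy of -43.1 kcal/mol in electronic energy between the separate, relaxed molecules of the two sides at ωB97M-V/def2-TZVP//B3LYP-D3(BJ)/def2-SVP in the gas phase. The blind forecast of -36.0 kcal/mol for the reaction energy in electronic energy between the separate, relaxed molecules of the two sides at ωB97M-V/def2-TZVP//B3LYP-D3(BJ)/def2-SVP in the gas phase lies 7.1 kcal/mol over the calculated value.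

What if the count starts elsewhere? With the two molecules already in contact, the same saddle point stands as a 17.7 kcal/mol barrier in electronic energy above the complex of the two partners at ωB97M-V/def2-TZVP//B3LYP-D3(BJ)/def2-SVP in the gas phase.

What do other levels make of the same geometries? Set side by side, with the saddle point and the minima on both sides kept as optimised at B3LYP-D3(BJ)/def2-SVP, the barrier in electronic energy above the separated molecules in the gas phase comes to 12.5 kcal/mol at B3LYP-D3(BJ)/def2-SVP, 16.8 kcal/mol at M06-2X/6-311+G(d,p), 10.7 kcal/mol at PBE0-D3(BJ)/def2-SVP and 19.7 kcal/mol at ωB97M-V/def2-TZVP. Against the geometry's own level, going from B3LYP-D3(BJ)/def2-SVP to M06-2X/6-311+G(d,p)//B3LYP-D3(BJ)/def2-SVP, in electronic energy in the gas phase, raises the barrier, counted from the separated molecules, by 4.3 kcal/mol. In the other direction, going from B3LYP-D3(BJ)/def2-SVP to PBE0-D3(BJ)/def2-SVP//B3LYP-D3(BJ)/def2-SVP, in electronic energy in the gas phase, lowers the barrier, counted from the separated molecules, by 1.8 kcal/mol.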